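`CC(=O)c1ccc([C@@:3]2(C(F)(F)F)[CH2:5][C:7](=O)[O:4]2)cc1>>CC(=O)c1ccc([C:3](C(F)(F)F)=[O:4])cc1.O=[C:7]=[CH2:5]`

`CC(=O)OC[C@:3]1(C(F)(F)F)[CH2:5][C:7](=O)[O:4]1>>CC(=O)OC[C:3](C(F)(F)F)=[O:4].O=[C:7]=[CH2:5]`

The pair shown is made of two reactions of a single class: from left to right as drawn, a [2+2] cycloreversion of a beta-lactone to a ketene and a carbonyl compound each time.

The two reactions differ in one place, the group on C3: the 4-acetylphenyl member carries a 4-acetylphenyl group there, the acetoxymethyl member an acetoxymethyl group. The left-hand side of each reaction is one molecule, a beta-lactone with a four-membered ring. The atoms of that ring are C3, C5, C7 and O4, and C7 also bears a carbonyl oxygen. The right-hand side of each reaction is two molecules. One is ketene, built from C5 and C7 with the oxygen on C7. The other is a ketone, built from C3 and O4 with the groups that C3 carries on the left. Gone on the right are C5-C3 and O4-C7, the two ring bonds that break. C3-O4 and C5-C7 are single on the left and double on the right, and these two double bonds are what the right-hand side has that the left-hand side lacks. The changed group is bonded directly to C3, an atom whose bonds change: a ring atom of the lactone on the left, the carbonyl carbon of the ketone on the right. In the 4-acetylphenyl member, a benzene-ring carbon is the atom attached to C3, and the acetyl group is para to it. In the acetoxymethyl member, a methylene carbon is the atom attached to C3, and the oxygen on that carbon bears the acetyl group. The ketene carries neither group.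

Lower means more negative or less positive, and a lower member is named only where the two differ by more than 1.0 kcal/mol; neither the level nor the medium changes: each number is a reaction energy at B3LYP-D3(BJ)/def2-SVP in the gas phase; neither kind of energy has structures of its own: structures and harmonic frequencies are those of B3LYP-D3(BJ)/def2-SVP; for both members the reaction energy is taken between the separate, relaxed molecules of the two sides, right-hand side less left-hand side; the conditions behind a free energy are an ideal gas at 1 atm for each molecule, and 298.15 K; two product molecules have more free motion than the one reactant had, and only the free energy counts that gain of entropy. In electronic energy, 31.3 kcal/mol is computed as the reaction energy of the 4-acetylphenyl member, 36.4 kcal/mol as that of the acetoxymethyl member: a difference of 5.1 kcal/mol, and the 4-acetylphenyl member lies lower. For the reaction energy in free energy the calculation returns 14.2 kcal/mol for the 4-acetylphenyl member and 18.5 kcal/mol for the acetoxymethyl member: the 4-acetylphenyl member is lower in reaction energy by 4.3 kcal/mol. The acetoxymethyl member's reaction energy less the 4-acetylphenyl member's equals the energy of an exchange on paper, in which the acetoxymethyl member's reaction runs forwards and the 4-acetylphenyl member's backwards. From electronic energy to free energy, -17.1 kcal/mol is the shift of the 4-acetylphenyl member's reaction energy and -17.9 kcal/mol that of the acetoxymethyl member's; with its sign, the difference is +5.1 kcal/mol before and +4.3 kcal/mol after the change, 0.8 kcal/mol apart. Within the class (170 counted pairs from 138 reactions), a pair's difference changes by a median of 0.6 kcal/mol, against 17.6 kcal/mol for a reaction energy alone, both as sizes; in eight pairs out of ten the change is 1.1 kcal/mol or less; 136 pairs can be ranked in electronic energy, and in free energy the ranking is unchanged in 124, reversed in none and lost, as too close, in 12; that count includes this pair. For one more pair from the class, the difference in electronic energy is kept as the estimate in free energy, with 1.1 kcal/mol either way covering eight cases out of ten; in 124 of the 136 ranked pairs the lower member stays the same; for a single reaction energy the median shift is 17.6 kcal/mol, two times the difference's 0.6 kcal/mol or more; whether the harmonic treatment is right in itself, these counts do not say. This pair's own difference changes by 0.8 kcal/mol between the two settings, within the rule's 1.1 kcal/mol; in electronic energy as in free energy, the lower reaction energy belongs to the 4-acetylphenyl member.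

How often such an estimate holds was counted on some computed cases of the class; for further cases it may hold less often.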